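Which bonds have to be made, and which broken, in `COc1ccc([C:7]#[N+:4][CH2-:5])cc1.C[Se][CH:2]=[CH2:6]>>COc1ccc([C:7]2=[N:4][CH2:5][C@H:2]([Se]C)[CH2:6]2)cc1`?

The step drawn here, read from left to right, is a 1,3-dipolar cycloaddition of a nitrile ylide to an alkene.

Two bonds form, C7-C6 and C5-C2. These two bonds link the two molecules at both ends of each reacting unit. No bond is drawn as broken outright. C6-C2 drops to a single bond.

What stands on the left side? The first molecule is the ylide. Its C7 is joined to N4 by a triple bond, N4 carries the formal positive charge, and C5 is a methylene end with the formal negative charge. A phenyl ring sits on C7, with a methoxy group para to that attachment. The second molecule is methyl vinyl selenide, in which C2 and C6 share the double bond. C2 bears one hydrogen and the selenium atom, which carries a methyl group, while C6 is a methylene end.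

What stands on the right side? There is one neutral molecule, with no formal charges, and it holds a ring of five atoms, four of them carbon and one nitrogen.

What has become of the reacting atoms in that product? C7 keeps its aryl group and is now joined to N4 by a double bond. C5 and C6 are both methylene groups of the ring. C2 bears the methylselanyl group and one hydrogen, and it is a stereocentre, drawn with one defined configuration.

All energies are electronic energies in the gas phase; both levels are run on one set of geometries, from B3LYP-D3(BJ)/def2-SVP; by reaction energy is meant the difference between the separate, relaxed molecules of the two sides.

From B3LYP-D3(BJ)/def2-SVP to B3LYP-D3(BJ)/def2-TZVP this step's reaction energy goes from -72.3 kcal/mol to -67.0 kcal/mol; that is a shift of +5.3 kcal/mol.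

For this class (262 counted steps), the median shift is +4.9 kcal/mol, with eight of ten between +4.1 kcal/mol and +5.8 kcal/mol; among those counted, this step lies inside that span.

On a further step of the class, add 4.9 kcal/mol to its reaction energy at B3LYP-D3(BJ)/def2-SVP to estimate the one at B3LYP-D3(BJ)/def2-TZVP, allowing 0.9 kcal/mol, as far as that span reaches from the median; such a margin covers the move from one level to the other and says nothing of the error left at the second.

Applied to this step, the rule turns -72.3 kcal/mol into -67.4 kcal/mol (plus 4.9 kcal/mol), where B3LYP-D3(BJ)/def2-TZVP gives -67.0 kcal/mol; 0.4 kcal/mol apart, inside the margin. On the same geometries the more reliable ωB97M-V/def2-TZVP gives this step a reaction energy of -78.2 kcal/mol.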